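What sits on and next to the reacting atoms? In `O[O:4][C:1](=[O:6])[C:5](O)=[CH2:9]>>O[O:4][CH2:9][C:5](O)=[C:1]=[O:6]`, the carbonyl carbon C1 is double-bonded to O6 and single-bonded to O4, and O4 carries a further oxygen with its hydrogen, which makes the group a peroxy acid. Next to C1 stands C5, which bears a hydroxyl group and is double-bonded to the methylene carbon C9, an enol unit. The step starts from this one molecule and ends in one isomer of it. The steps of one class all share one pattern of changing bonds between the same elements; in this step a carbon-oxygen bond forms, a carbon-oxygen bond breaks, a carbon-carbon single bond becomes a double bond and a carbon-carbon double bond becomes a single bond; the members are steps that start from one molecule, taken from two public data sets and computed anew. For the class it counts which bonds change and which of them share an atom, nothing else in the molecule; no member has more than 10 non-hydrogen atoms.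

Which bonds change? The peroxy unit moves from C1 to C9, across C5. C9-O4 forms, a new bond between the methylene carbon and the inner peroxy oxygen, and C1-O4 breaks. C5-C9 drops to a single bond, and C1-C5 rises to a double bond.

What do the reacting atoms form at the saddle point? There, C1, C5, C9 and O4 form a ring of four atoms, and O6 lies outside it.

What is new in the product? In `[O:6]=[C:1]=[C:5](O)[CH2:9][O:4]O`, C1 is double-bonded to both C5 and O6, a ketene unit, and the methylene carbon C9 bears a hydroperoxy group through O4.

On geometries from B3LYP-D3(BJ)/def2-SVP throughout: electronic energies in the gas phase, with barriers from the minimum at the reactant end of the path.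

From M06-2X/def2-TZVP to ωB97M-V/def2-TZVP this step's barrier goes from 76.2 kcal/mol to 73.1 kcal/mol: by -3.1 kcal/mol. The class's own record, 302 steps computed alike: a median move of -3.6 kcal/mol, eight of ten from -4.7 kcal/mol to -2.9 kcal/mol: this step lies inside that span. For a next step of this class computed alike, add the class's median to its barrier at M06-2X/def2-TZVP and allow 1.1 kcal/mol either way for the barrier at ωB97M-V/def2-TZVP: eight of ten or more of the counted steps lay inside. Left as it stands, this step's 76.2 kcal/mol at M06-2X/def2-TZVP lies 3.1 kcal/mol from its barrier at ωB97M-V/def2-TZVP; the sum with the median, 72.6 kcal/mol, is 0.5 kcal/mol off, within the allowance. This step is itself among the 302 steps counted.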